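`FC(F)[CH2:1][OH:8].C[C:3](C)=[N:5]c1ccc(Br)cc1>>FC(F)[CH:1]=[O:8].C[CH:3](C)[NH:5]c1ccc(Br)cc1`

`FC(F)[CH2:1][OH:8].CC[N:5]=[C:3](C)C>>FC(F)[CH:1]=[O:8].CC[NH:5][CH:3](C)C`

The two reactions drawn here belong to one class: read from left to right, each is an uncatalysed transfer of two hydrogens from an alcohol to an imine.

Both reactions start from the same alcohol, `[OH:8][CH2:1]C(F)F`, a primary alcohol whose carbinol carbon C1 carries the hydrogen H1, the oxygen O8 with its hydrogen H8, and a difluoromethyl group. Each imine has two methyl groups on the imine carbon C3, which is doubly bonded to the nitrogen N5. The imine of the 4-bromophenyl member is `C[C:3](C)=[N:5]c1ccc(Br)cc1`, and that of the ethyl member is `CC[N:5]=[C:3](C)C`. The bond changes are the same in the two members: H1-C3 and H8-N5 form, while H1-C1 and O8-H8 break. H1 passes from carbon to carbon, and H8 passes from oxygen to nitrogen. C1-O8 rises to a double bond, and C3-N5 drops to a single bond. The one group that differs is the substituent on N5, an atom that gains a bond. In the 4-bromophenyl member it is a benzene ring joined to N5 through a ring carbon, with bromine on the ring carbon opposite that attachment. In the ethyl member it is a two-carbon chain joined to N5 through its methylene carbon. The alcohol becomes the aldehyde `[O:8]=[CH:1]C(F)F` in both members. The imine becomes a secondary amine, `C[CH:3](C)[NH:5]c1ccc(Br)cc1` in the 4-bromophenyl member and `CC[NH:5][CH:3](C)C` in the ethyl member, with N5 bearing the former H8 and C3 bearing the former H1.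

A gap is called only where it is larger than 1.0 kcal/mol; the level B3LYP-D3(BJ)/def2-SVP and the gas phase apply to every barrier here; for either member a barrier is the height above the separated molecules; the geometries come from B3LYP-D3(BJ)/def2-SVP for both kinds of energy, the harmonic frequencies from the same level; to get the zero-point-corrected energy, the harmonic vibrations' zero-point energy is added to the electronic energy. In electronic energy the calculation gives 16.2 kcal/mol for the 4-bromophenyl member and 13.3 kcal/mol for the ethyl member; between the two lies a gap of 2.9 kcal/mol, the ethyl member being the lower. For the 4-bromophenyl member the barrier in the zero-point-corrected energy is 15.3 kcal/mol, for the ethyl member it is 12.8 kcal/mol: the two lie 2.5 kcal/mol apart, and the ethyl member has the lower barrier. The barriers move by -0.9 kcal/mol for the 4-bromophenyl member and by -0.5 kcal/mol for the ethyl member between electronic energy and the zero-point-corrected energy; the gap between the two, counted as the ethyl member's barrier less the 4-bromophenyl member's, changes from -2.9 kcal/mol to -2.5 kcal/mol, by 0.4 kcal/mol. With 192 pairs of 189 reactions of this class counted, a barrier's move has a median size of 1.6 kcal/mol, a gap's move one of 0.2 kcal/mol, and eight of ten gaps move by no more than 0.6 kcal/mol; of the 103 pairs whose gap is called in electronic energy, the order in the zero-point-corrected energy is the same in 94, the reverse in none and too close to call in 9; this pair is among those counted. With a further pair of the class in view, what the gap is in electronic energy serves as the estimate in the zero-point-corrected energy, and eight of ten stay within 0.6 kcal/mol of that; against a gap's 0.2 kcal/mol, a barrier's own median move is 1.6 kcal/mol: twice as much or more; the 0.6 kcal/mol comes from the spread of the gaps' moves and says nothing of the error of the harmonic treatment. For this pair the gap's move is 0.4 kcal/mol: within the 0.6 kcal/mol that covers eight cases of ten; and the order stands: the lower barrier is the ethyl member's in electronic energy and in the zero-point-corrected energy.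

How often such an estimate holds was counted on some computed cases of the class; for further cases it may hold less often.

On the same geometries the more reliable ωB97M-V/def2-TZVP gives electronic barriers of 28.7 kcal/mol for the 4-bromophenyl member and 25.0 kcal/mol for the ethyl member.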